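`COC(=O)[C:4]1=[C:10](C(F)(F)F)[N:7](C)[C:8](=[O:1])[C:6]1=O>>COC(=O)[C:4](/[C:10](C(F)(F)F)=[N:7]/C)=[C:6]=O.[C-:8]#[O+:1]`

`COC(=O)[C:4]1=[C:10](c2cc(F)cc(F)c2)[N:7](C)[C:8](=[O:1])[C:6]1=[O:3]>>COC(=O)[C:4](/[C:10](c1cc(F)cc(F)c1)=[N:7]/C)=[C:6]=[O:3].[C-:8]#[O+:1]`

The two reactions shown share their class: either one, taken from left to right as drawn, is a loss of carbon monoxide from a pyrrole-2,3-dione to an imidoylketene.

The trifluoromethyl member and the 3,5-difluorophenyl member begin from the same five-membered ring of C4, C10, N7, C8 and C6, with a carbonyl oxygen on each of C8 and C6, a methyl group on N7 and the methyl ester group on C4. The left-hand side of each reaction holds this one ring compound. The right-hand side holds two molecules: an open-chain imidoylketene and carbon monoxide, which is made up of C8 and O1. The same changes appear in both reactions. N7-C8 breaks and C8-C6 breaks. C4-C10, a double bond on the left-hand side, is a single bond on the right-hand side. N7-C10 and C6-C4, single bonds on the left-hand side, are double bonds on the right-hand side, and C6 also keeps its double bond to oxygen as the ketene carbon. C8-O1 is a double bond on the left-hand side and a triple bond on the right-hand side.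

The one group that is changed is the substituent on C10: a trifluoromethyl group in the trifluoromethyl member, a 3,5-difluorophenyl group in the 3,5-difluorophenyl member. On both sides it stands on C10, an atom whose bonds to N7 and C4 change. On the left-hand side N7, one end of the broken N7-C8, is bonded to C10, and C8-C6 lies further off, with C4 or N7 between it and C10. On the right-hand side the group belongs to the imidoylketene.

Right-hand side less left-hand side, taken between the separate, relaxed molecules of the two sides: that is either member's reaction energy; the four reaction energies are electronic energies, computed for the gas phase; structures are not part of the comparison: reactants and products are those optimised at B3LYP-D3(BJ)/def2-SVP for both levels; a difference of 1.0 kcal/mol or less is too close to call; above that, the lower reaction energy is the more negative or less positive one.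

The reaction energies at B3LYP/def2-SVP are 31.2 kcal/mol (the trifluoromethyl member) and 34.7 kcal/mol (the 3,5-difluorophenyl member): a difference of 3.5 kcal/mol, and the trifluoromethyl member lies lower.

Taken at B3LYP-D3(BJ)/def2-SVP, the reaction energy is 35.2 kcal/mol in the trifluoromethyl member's case and 38.8 kcal/mol in the 3,5-difluorophenyl member's: a difference of 3.6 kcal/mol, and the trifluoromethyl member lies lower.

On paper, the 3,5-difluorophenyl member's reaction forwards and the trifluoromethyl member's backwards add up to an exchange, whose energy is the 3,5-difluorophenyl member's reaction energy less the trifluoromethyl member's.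

The shifts from B3LYP/def2-SVP to B3LYP-D3(BJ)/def2-SVP are +4.0 kcal/mol (the trifluoromethyl member) and +4.1 kcal/mol (the 3,5-difluorophenyl member); the difference reads +3.5 kcal/mol at B3LYP/def2-SVP and +3.6 kcal/mol at B3LYP-D3(BJ)/def2-SVP and so changes by 0.1 kcal/mol.

For this class the count runs over 252 pairs, which draw on 158 reactions: a reaction energy shifts by 4.0 kcal/mol in the median, a difference by 0.1 kcal/mol (sizes only); eight in ten differences change by 0.3 kcal/mol at most; 201 pairs can be ranked at B3LYP/def2-SVP, and at B3LYP-D3(BJ)/def2-SVP the ranking is unchanged in 194, reversed in none and lost, as too close, in 7; the pairs counted for the class include this pair.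

Looking ahead to the next pair of this class, carry the difference at B3LYP/def2-SVP over unchanged; eight times out of ten the difference at B3LYP-D3(BJ)/def2-SVP lies within 0.3 kcal/mol of that; in 194 of the 201 ranked pairs the lower member stays the same; for a single reaction energy the median shift is 4.0 kcal/mol: at least twice a difference's 0.1 kcal/mol; the accuracy of either level is not what these counts test.

The rule, applied to this pair, misses by 0.1 kcal/mol, within the 0.3 kcal/mol allowed; at B3LYP/def2-SVP as at B3LYP-D3(BJ)/def2-SVP, the lower reaction energy belongs to the trifluoromethyl member.

How often such an estimate holds was counted on some computed cases of the class; for further cases it may hold less often.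

With the geometries unchanged, a better level, ωB97M-V/def2-TZVP, gives reaction energies of +24.4 kcal/mol for the trifluoromethyl member and +27.8 kcal/mol for the 3,5-difluorophenyl member.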